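Study note on one step, for later. The forecaster could see the structures, the bonds that change, the level, the medium and what was asked, and it could see no number from the calculation. The step as drawn is `C[C:3]#[N+:9][CH2-:4].C[Si](C)(C)[C:5]#[CH:7]>>C[Si](C)(C)[C:5]1=[CH:7][CH2:4][N:9]=[C:3]1C`. As drawn, from left to right, this step is a 1,3-dipolar cycloaddition of a nitrile ylide to an alkyne. Partner A is `[CH2-:4][N+:9]#[C:3]C`, which bears C3, C4 and N9, and partner B is `[CH:7]#[C:5][Si](C)(C)C`, which bears C5 and C7. N9 sits between C3 and C4 in partner A. C3 carries the methyl group, C4 is the methylene end, C5 carries the trimethylsilyl group and C7 is the terminal carbon of the alkyne. Two bonds form, C3-C5 and C4-C7. The drawn product is a five-membered ring.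

The forecaster reasoned that C4 would be the nucleophilic end of partner A and C3 the electrophilic end, which is probably mistaken, as the nucleophilic end of a simple nitrile ylide is usually the nitrile carbon, here C3. It reasoned that a small gap between the filled orbital of partner A and the empty orbital of partner B would drive the reaction. The forecaster thought that partner B would be less willing than an alkene because of its stiffer pi system. It guessed a figure for the barrier from these two points, counted from the complex of the two partners.

For the lengths, still taking C4 as the nucleophilic end, the forecaster argued that negative charge would build on C5 as C4 attacked C7. It assumed that silicon would stabilize that charge. It concluded that C4-C7 should be the shorter forming bond and that C3-C5 should stay longer. It also thought that the trimethylsilyl group would keep C3-C5 at a longer distance. Last came the position of the transition state. The forecaster reasoned that two new sigma bonds at the expense of one pi bond of each partner would make the step strongly exothermic, so the transition state should come early.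

On to the computed path: here the level is ωB97M-V/def2-TZVP//B3LYP-D3(BJ)/def2-SVP in the gas phase, energies are told in electronic energy and a barrier is measured from the complex of the two partners, save where something else is named. The path has a single stage. The whole step comes with a reaction energy of -86.4 kcal/mol at ωB97M-V/def2-TZVP//B3LYP-D3(BJ)/def2-SVP in the gas phase, in electronic energy, between the minima at the two ends of the path. Counted from the separated molecules, the calculation has a 2.7 kcal/mol barrier at B3LYP-D3(BJ)/def2-SVP in the gas phase, in electronic energy, above the separated molecules. The climb from the complex comes out as a 9.2 kcal/mol barrier at ωB97M-V/def2-TZVP//B3LYP-D3(BJ)/def2-SVP in the gas phase, in electronic energy, above the complex of the two partners. The blind forecast of 11.0 kcal/mol for the barrier in electronic energy above the complex of the two partners at ωB97M-V/def2-TZVP//B3LYP-D3(BJ)/def2-SVP in the gas phase lies 1.8 kcal/mol over the calculated value and counts as a hit.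

Next question: what does distortion cost each partner? The electronic distortion energy of partner A at B3LYP-D3(BJ)/def2-SVP in the gas phase, 9.6 kcal/mol, is larger than that of partner B, 5.5 kcal/mol. Against that stands an electronic interaction energy of -12.3 kcal/mol between the two distorted partners at the transition state at B3LYP-D3(BJ)/def2-SVP in the gas phase.

Now the geometry. Take C3-C5: the finished ring has a C3-C5 distance of 1.50 Å at the product end of the path. The optimised saddle point shows a C3-C5 distance of 2.61 Å at the transition state. The forecast of 2.55 Å for C3-C5 is 0.06 Å shorter than the calculated value and counts as a hit.

The other new bond is C4-C7, and the finished ring has a C4-C7 distance of 1.50 Å at the product end of the path. Here the saddle point shows a C4-C7 distance of 2.35 Å at the transition state. The forecast of 2.20 Å for C4-C7 is 0.15 Å shorter than the calculated value and counts as a hit.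

For the bonds themselves, bond orders are Wiberg bond orders in the IAO basis, at B3LYP-D3(BJ)/def2-SVP. The bond order of C4-C7 at the transition state, 0.25, is larger than that of C3-C5, 0.18. Within the partners, the saddle point shows a bond order of 2.65 for C5-C7 at the transition state and a bond order of 1.44 for C4-N9. C3-C5 has made 17% of its change in bond order, and C4-C7 has made 24% of its change in bond order. The two forming bonds have made 20% of their change in bond order on average, with a synchronicity of 0.83 at the transition state. The blind forecast that the transition state would be early holds: this is an early transition state.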